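`O=c1o[cH:5][cH:8][cH:7][cH:4]1.C1CC1[CH:2]=[CH2:1]>>O=C1O[C@H:5]2[CH:8]=[CH:7][C@@H:4]1[CH2:1][C@H:2]2C1CC1`

`O=c1o[cH:5][cH:8][cH:7][cH:4]1.Fc1c(F)c(F)c([CH:2]=[CH2:1])c(F)c1F>>O=C1O[C@H:5]2[CH:8]=[CH:7][C@@H:4]1[CH2:1][C@H:2]2c1c(F)c(F)c(F)c(F)c1F`

Taken from left to right as drawn, the one reaction is a Diels-Alder reaction of a 2-pyrone with an alkene and so is the other.

The single change between the two reactions is the group on C2: the cyclopropyl member carries a cyclopropyl group there, the pentafluorophenyl member a pentafluorophenyl group. On the left-hand side of each reaction stand separate molecules: the pyrone, the same in both members, and an alkene that bears the group on C2. On the right-hand side stands one molecule, a bridged bicyclic lactone. In both members the right-hand side has two bonds that the left-hand side lacks. C4-C1 joins the ring carbon next to the carbonyl carbon to the methylene end of the alkene, and C5-C2 joins the ring carbon next to the ring oxygen to the alkene carbon that bears the group. No two atoms bonded on the left-hand side are unbonded on the right-hand side; what is gone is double bonds. C1-C2 drops to a single bond, C4-C7 drops to a single bond, C8-C5 drops to a single bond, and C7-C8 rises to a double bond. On both sides the group is bonded directly to C2, an atom of the new bond C5-C2.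

At neither level is a structure relaxed again: reactants and products stand as optimised at B3LYP-D3(BJ)/def2-SVP; one definition serves both members: right-hand side less left-hand side, taken between the separate, relaxed molecules of the two sides; the reaction energies compared are electronic ones, for the gas phase; lower means further towards the negative; at 1.0 kcal/mol or less apart, two reaction energies are too close to call.

Taken at B3LYP-D3(BJ)/def2-SVP, the reaction energy is -25.5 kcal/mol in the cyclopropyl member's case and -23.1 kcal/mol in the pentafluorophenyl member's; the difference comes to 2.4 kcal/mol, and the lower value belongs to the cyclopropyl member.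

The reaction energies at ωB97M-V/def2-TZVP are -30.5 kcal/mol (the cyclopropyl member) and -28.4 kcal/mol (the pentafluorophenyl member); the difference comes to 2.1 kcal/mol, and the lower value belongs to the cyclopropyl member.

Run the pentafluorophenyl member's reaction forwards and the cyclopropyl member's backwards, on paper: the energy of that exchange is the pentafluorophenyl member's reaction energy less the cyclopropyl member's.

As the level changes, the cyclopropyl member's reaction energy shifts by -5.0 kcal/mol, the pentafluorophenyl member's by -5.3 kcal/mol: the difference goes from +2.4 kcal/mol to +2.1 kcal/mol, a change of 0.3 kcal/mol.

In this class, where 178 pairs of 125 reactions are counted, the median shift of a reaction energy is 5.2 kcal/mol in size, the median change of a difference 0.6 kcal/mol; eight in ten differences change by 1.3 kcal/mol or less; ranking is possible at B3LYP-D3(BJ)/def2-SVP for 124 pairs: at ωB97M-V/def2-TZVP the ranking comes out the same in 101, opposite in none, too close to call in 23; that count includes this pair.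

If a further pair from the class is to be judged, carry the difference at B3LYP-D3(BJ)/def2-SVP over unchanged; eight times out of ten the difference at ωB97M-V/def2-TZVP lies within 1.3 kcal/mol of that; of the 124 ranked pairs the ranking survives in 101; the 0.6 kcal/mol of a difference compares with 5.2 kcal/mol for a reaction energy on its own: at least double; whether either level is right in itself, these counts do not say.

Carried over unchanged, this pair's difference would be off by 0.3 kcal/mol, within the 1.3 kcal/mol allowed; at B3LYP-D3(BJ)/def2-SVP as at ωB97M-V/def2-TZVP, the lower reaction energy belongs to the cyclopropyl member.

How often such an estimate holds was counted on some computed cases of the class; for further cases it may hold less often.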